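`N#C[C:7](=O)[CH2:6][C:9]#[CH:4]`

One bond has to be made, C7-C4, and one has to go, C7-C6. The starting material is `N#C[C:7](=O)[CH2:6][C:9]#[CH:4]`, a ketone whose carbonyl carbon C7 carries a cyano group on one side and the methylene C6 on the other. C6 is joined to C9, and C9 is triply bonded to the terminal carbon C4, which holds one hydrogen. The product is `N#C[C:7](=O)[CH:4]=[C:9]=[CH2:6]`. Here C7 is attached to C4, and C6 has become a free methylene end.

Reading the two drawings side by side, the whole acyl cyanide unit moves from one end of the three-carbon chain to the other end. C6-C9 rises to a double bond. C9-C4 drops to a double bond. No hydrogen changes its place: C6 keeps its two and C4 keeps its one. The atoms that take part are C7, C6, C9 and C4, and at the transition state they form a ring of four atoms.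

That leaves several things open. How long are the old and the new bond to C7 where the changes set in? Where on the path does the transition state lie, and how high is it? Do the bonds change in one go or in separate phases? And where does the energy end up on the product side?

Two conventions are needed to read what comes next. On bonding, by bond order is meant the Wiberg bond order in the IAO basis. On energies, barriers are counted from the minimum at the reactant end of the path; unless something else is named they are given in electronic energy, in the gas phase, at B3LYP-D3(BJ)/def2-SVP.

The place to start looking is C7 and its two partners, C6 and C4, at the reactant end. In the calculation, at 2% of the stretch of the path in which the bonds change the electronic energy at B3LYP-D3(BJ)/def2-SVP in the gas phase is 22.5 kcal/mol above the minimum at the reactant end of the path, with C7-C4 at 2.50 Å (bond order 0.07), C7-C6 at 1.60 Å (0.88).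

Next comes the question of the top of the path. On its location, the transition state lies at 26% of the stretch of the path in which the bonds change. By the measure of the bonds themselves, judged by how far the bond changes have come, the transition state is central. Which of the two bonds to C7 has changed further there? The computed bond orders say that at the transition state, C7-C4 is less advanced than C7-C6. On the matter of phases, along the path the bonds change in one stage.

How high is the top? The path itself has a 58.8 kcal/mol barrier in electronic energy above the minimum at the reactant end of the path at B3LYP-D3(BJ)/def2-SVP in the gas phase. A single-point energy on the same geometries gives a 62.7 kcal/mol barrier in electronic energy above the minimum at the reactant end of the path at ωB97M-V/def2-TZVP//B3LYP-D3(BJ)/def2-SVP in the gas phase.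

What remains is the product end, where C7 is to be looked at once again with its new partner C4 and its old partner C6. The computed path shows that at 99% of the stretch of the path in which the bonds change the electronic energy at B3LYP-D3(BJ)/def2-SVP in the gas phase is 0.7 kcal/mol below the minimum at the reactant end of the path, with C7-C4 at 1.51 Å (bond order 0.94), C7-C6 at 3.35 Å (0.04).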